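`[CH2:3]=[N+:8]=[N-:1].COC(=O)[C:4](OC(C)=O)=[CH2:2]>>COC(=O)[C@:4]1(OC(C)=O)[N:1]=[N:8][CH2:3][CH2:2]1`

`[CH2:3]=[N+:8]=[N-:1].CC[C:4](C(=O)OC)=[CH2:2]>>CC[C@:4]1(C(=O)OC)[N:1]=[N:8][CH2:3][CH2:2]1`

The pair shown is made of two reactions of a single class: from left to right as drawn, a 1,3-dipolar cycloaddition of a diazo compound to an alkene each time.

Both reactions have the same diazo compound on the left-hand side: C3 is a methylene carbon double-bonded to N8, and N8 is double-bonded to the terminal N1, with a positive formal charge on N8 and a negative one on N1. The partner in each reaction is an alkene, in which the methylene carbon C2 is double-bonded to C4 and C4 carries a methyl ester group. The right-hand side of each reaction is one neutral molecule with a five-membered ring, running through C4, N1, N8, C3 and C2 and closing back on C4. That side has two new bonds, C3-C2 and N1-C4, and the formal charges are gone. C3-N8 drops to a single bond. C2-C4 drops to a single bond. The one group that is changed stands directly on C4, an atom whose bonds change: the acetoxy member has an acetoxy group there, attached through its oxygen, and the ethyl member has an ethyl group. On the left-hand side this group is bonded to an alkene carbon; on the right-hand side it is bonded to a ring carbon that also bears N1.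

Both reaction energies are defined alike: the difference between the separate, relaxed molecules of the two sides, with the left-hand side subtracted; two reaction energies within 1.0 kcal/mol of each other are too close to call; otherwise the more negative one is named as the lower; reactants and products keep their gas-phase structures, and the solvent model is applied to these in a single-point calculation; what is compared throughout is the electronic reaction energy at B3LYP-D3(BJ)/def2-SVP.

The acetoxy member's reaction energy in the gas phase amounts to -33.7 kcal/mol, the ethyl member's to -32.3 kcal/mol, so that the acetoxy member lies 1.4 kcal/mol lower.

In a conductor-like polarizable continuum model of acetonitrile the reaction energy of the acetoxy member is -34.1 kcal/mol and that of the ethyl member -33.5 kcal/mol, 0.6 kcal/mol from each other: no lower member is named.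

The ethyl member's reaction energy less the acetoxy member's equals the energy of an exchange on paper, in which the ethyl member's reaction runs forwards and the acetoxy member's backwards.

As the medium changes, the acetoxy member's reaction energy shifts by -0.4 kcal/mol, the ethyl member's by -1.2 kcal/mol; the difference was +1.4 kcal/mol and becomes +0.6 kcal/mol: a change of 0.8 kcal/mol.

The count for this class covers 132 pairs built from 150 reactions: one reaction energy shifts by 1.6 kcal/mol and a pair's difference by 0.6 kcal/mol (median sizes); in eight pairs out of ten the difference changes by 1.3 kcal/mol at most; a lower member is named in the gas phase in 92 pairs; in the conductor-like model of acetonitrile that member stays lower in 84, gives way in none, and the call is too close in 8; this pair was itself counted.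

On a further pair from this class, the difference in the gas phase serves as the estimate in the conductor-like model of acetonitrile, to within 1.3 kcal/mol eight times out of ten; the ranking is kept in 84 of 92 ranked pairs; one reaction energy alone shifts by 1.6 kcal/mol in the median, at least double the 0.6 kcal/mol of a difference; agreement between the two settings is counted; the accuracy of the continuum model is a separate matter.

This pair: a change of 0.8 kcal/mol in the difference, within the 1.3 kcal/mol that covers eight pairs in ten; the acetoxy member lies lower in the gas phase, while in the conductor-like model of acetonitrile no lower member can be named.

How often such an estimate holds was counted on some computed cases of the class; for further cases it may hold less often.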